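Exam question: what happens at the reacting atoms of this step, and how high is its barrier? Read from the drawing, the step is `[CH:6]#[N+:7][O-:4].CC[C:5](C(C)(C)C)=[O:1]>>CC[C@@:5]1(C(C)(C)C)[O:4][N:7]=[CH:6][O:1]1`. As drawn, from left to right, this step is a 1,3-dipolar cycloaddition of a nitrile oxide to a carbonyl group. The nitrile oxide `[CH:6]#[N+:7][O-:4]` is a chain of three atoms: C6 bears one hydrogen and a triple bond to N7, N7 carries the formal positive charge, and O4 on N7 carries the formal negative charge. The ketone `CC[C:5](=[O:1])C(C)(C)C` has its carbonyl carbon C5 double-bonded to O1, and C5 bears an ethyl group and a tert-butyl group. Two bonds form: C6-O1 joins the nitrile oxide carbon to the carbonyl oxygen, and O4-C5 joins the oxide oxygen to the carbonyl carbon. C6-N7 drops from a triple to a double bond, and O1-C5 drops to a single bond. The product `CC[C@:5]1(C(C)(C)C)[O:1][CH:6]=[N:7][O:4]1` holds a new ring of five atoms, C5, O4, N7, C6 and O1, with no formal charges. In it C5 now bears both ring oxygens beside its ethyl and tert-butyl groups, and C6 now bears O1 beside its hydrogen. Both barriers count from the separated molecules, at B3LYP-D3(BJ)/def2-SVP in the gas phase, with geometries and harmonic frequencies of that level; in this class two molecules meet at the saddle point. The energy that vibrations keep at absolute zero, the zero-point energy, differs between starting point and saddle point: that difference is added to the electronic barrier. This step's barrier goes from 12.0 kcal/mol in electronic energy to 13.7 kcal/mol with zero-point energy: by +1.7 kcal/mol. In the 74 steps counted for this class the median correction is +1.0 kcal/mol, four in five from +0.7 kcal/mol to +1.7 kcal/mol; this step's correction lies at the upper end of that range. With 1.0 kcal/mol added, the electronic barrier met the barrier with zero-point energy within 0.7 kcal/mol in at least four of five counted steps; the same serves for a further step of the class. Here: 12.0 kcal/mol plus 1.0 kcal/mol makes 13.0 kcal/mol, against 13.7 kcal/mol computed: 0.7 kcal/mol apart, inside the margin.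

How often such an estimate holds was counted on some computed cases of the class; for further cases it may hold less often.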